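The forecaster saw only the drawn structures, the list of changing bonds, the level and the medium; no energy, length or bond order of the calculation was available to it. The structures show this much. In `CCO[CH:9]=[O:1]` the carbon C9 carries the hydrogen H9, the doubly bonded oxygen O1 and the ethoxy oxygen. In `CC[O+]=[C-:9][OH:1]` the same hydrogen sits on O1, and C9 is left with two oxygen neighbours and a formal negative charge, the ethoxy oxygen with a formal positive one. The bond C9-H9 breaks and the bond O1-H9 forms. H9 moves between two atoms that are themselves bonded, so the reacting atoms C9, O1 and H9 make up a ring of three atoms at the saddle point.

From this picture the forecaster reasoned that the hydrogen would have to pass through a bridging position between carbon and oxygen. It expected the old bond to carbon to be weakened there while the new bond to oxygen would give back little, and it expected the carbon-oxygen double bond to be given up as well. On these considerations the forecaster judged that the barrier should be high. The forecaster thought that the lone pair of the ethoxy oxygen could ease the cost somewhat by supporting the carbon that is left behind. It still expected the product to lie well above the ester, and it inferred that the transition state should therefore look like the product. The forecaster pictured H9 roughly equidistant from C9 and O1, with the distance to oxygen expected to be slightly the longer of the two.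

The geometry comes next. The calculation starts with C9-H9 at 1.11 Å at the reactant end of the path and ends with O1-H9 at 0.97 Å at the product end of the path. At the saddle point it gives 1.22 Å for O1-H9 and 1.25 Å for C9-H9 at the transition state, and the structure has a single imaginary frequency of 1929i cm-1. On the motion along that mode, O1-H9 makes up 75% of the stretching of the two forming and breaking bonds in the imaginary mode. As for the course of the path, the path runs in one stage.

How far the bonds have changed is a question for bond orders; the bond orders are of Wiberg's kind, in the IAO basis and the charges are IAO charges, at B3LYP-D3(BJ)/def2-SVP. The calculation finds an O1-H9 bond order of 0.33 at the transition state, a C9-H9 bond order of 0.53 and a C9-O1 bond order of 1.61. Expressed as progress, the two forming and breaking bonds have made 38% of their change in bond order on average. The charges describe the migrating atom: the calculation gives H9 with a charge of 0.11 e at the reactant end of the path and H9 with a charge of 0.35 e at the transition state.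

For the energies, energies are given in electronic energy at ωB97M-V/def2-TZVP//B3LYP-D3(BJ)/def2-SVP in the gas phase, unless something else is named, and a barrier is counted from the minimum at the reactant end of the path. The calculation yields a barrier of 78.2 kcal/mol in electronic energy above the minimum at the reactant end of the path at ωB97M-V/def2-TZVP//B3LYP-D3(BJ)/def2-SVP in the gas phase. Across the whole step it yields a reaction energy of 42.4 kcal/mol in electronic energy between the minima at the two ends of the path at ωB97M-V/def2-TZVP//B3LYP-D3(BJ)/def2-SVP in the gas phase.

The guesses can now be taken one at a time. On the breaking bond, the blind forecast of 1.25 Å for C9-H9 at the transition state came out exactly right, which counts as a hit. On the forming bond, the forecast of 1.28 Å for O1-H9 came out 0.06 Å too long, which counts as a hit. On the height of the saddle point, the blind forecast of 72.0 kcal/mol for the barrier in electronic energy above the minimum at the reactant end of the path at ωB97M-V/def2-TZVP//B3LYP-D3(BJ)/def2-SVP in the gas phase came out 6.2 kcal/mol too low. On its position along the path, the blind forecast that the transition state would be late does not hold: this is an early transition state.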